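The forecaster had the two drawn structures, the list of bonds that change, and the method to be used. It had no geometry, no energy and no charge from any calculation. Everything it said had to come from looking at the drawings.

The starting material is `C=[C:1]([O:2]N)/[CH:7]=[CH:3]/O` and the product is `C=[C:1]=[CH:7][CH:3](O)[O:2]N`. In the reactant the aminooxy oxygen O2 sits on C1, which also carries a terminal methylene group by a double bond. C1 is joined to C7, and C7 is doubly bonded to C3, the carbon that bears the hydroxyl group. In the product O2 has moved from one end of this three-carbon chain to the other. C1-O2 breaks. C3-O2 forms. C3-C7 drops to a single bond, and C1-C7 rises to a double bond, so that C1 ends up as the middle carbon of an allene. C3 ends up carrying two oxygen atoms, the hydroxyl oxygen and O2. The reacting atoms C1, C7, C3 and O2 make up a ring of four atoms at the transition state.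

The forecaster reasoned that an oxygen bridging the two end carbons of the chain would have a long gap to span and poor overlap at both carbons. It also expected the growing allene to add to the cost, because the new double bond at C1 would have to be built at right angles to the one already there. Against this, the forecaster thought the hydroxyl group on C3 would help by steadying positive character at that carbon as O2 came in. The amino group on O2 was thought to push the oxygen neither way to any real extent. The forecaster concluded that the barrier should be high, though somewhat eased by the hydroxyl group. For the geometry, it pictured both carbon-oxygen contacts as stretched and close to equal, and it guessed that the forming one would be a touch the longer. With both bonds caught midway, the transition state was expected to be central.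

Now to what the calculation has for the same questions, beginning with the geometry of the four-atom ring. In the reactant the oxygen is bound with C1-O2 at 1.38 Å at the reactant end of the path. The optimised saddle point has C1-O2 at 2.00 Å at the transition state. On this breaking bond, the forecast of 1.95 Å for C1-O2 is 0.05 Å shorter than the calculated value and counts as a hit. The other side of the ring is the new contact, and there the same structure shows C3-O2 at 2.00 Å. The forecast of 2.05 Å for C3-O2 is 0.05 Å longer than the calculated value and counts as a hit. Once the shift is complete the new bond settles to C3-O2 at 1.40 Å at the product end of the path.

Lengths say where the atoms are; how much bonding remains between them is a separate question. A word on definitions is needed here: the charges are IAO charges and the bond orders are of Wiberg's kind, in the IAO basis, at B3LYP-D3(BJ)/def2-SVP. For the bond that is given up, C1-O2 stands at 64% of its change in bond order at the transition state. For the one that is made, C3-O2 stands at 42% of its change in bond order. Over the pair, on average the two forming and breaking bonds stand at 53% of their change in bond order. As to where on the path the saddle point lies, the blind forecast that the transition state would be central holds: the saddle point is central.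

That leaves the price of the shift. The convention for energies is this: unless something else is named, an energy here is an electronic energy at ωB97M-V/def2-TZVP on geometries from B3LYP-D3(BJ)/def2-SVP in the gas phase, and a barrier is counted from the minimum at the reactant end of the path. From end to end the computed path has a reaction energy of 14.7 kcal/mol in electronic energy between the minima at the two ends of the path at ωB97M-V/def2-TZVP//B3LYP-D3(BJ)/def2-SVP in the gas phase. The climb to the four-atom ring comes out as a barrier in electronic energy above the minimum at the reactant end of the path at ωB97M-V/def2-TZVP//B3LYP-D3(BJ)/def2-SVP in the gas phase that comes to 67.3 kcal/mol. Regarding that height, the blind forecast of 38.0 kcal/mol for the barrier in electronic energy above the minimum at the reactant end of the path at ωB97M-V/def2-TZVP//B3LYP-D3(BJ)/def2-SVP in the gas phase lies 29.3 kcal/mol under the calculated value.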